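As drawn, the reaction `C[C:2]1=[C:1](c2ccc(Cl)cc2)[N:6](C)[C:7](=[O:8])[C:9]1=O>>C[C:2](/[C:1](c1ccc(Cl)cc1)=[N:6]/C)=[C:9]=O.[C-:7]#[O+:8]` has a methyl group on N6, a methyl group on C2 and a para-chlorophenyl group on C1, and C7 and C9 each bear a carbonyl oxygen, O8 being the one on C7.

The step drawn here, read from left to right, is a loss of carbon monoxide from a pyrrole-2,3-dione to an imidoylketene.

The reactant `C[C:2]1=[C:1](c2ccc(Cl)cc2)[N:6](C)[C:7](=[O:8])[C:9]1=O` is a five-membered ring made up of N6, C7, C9, C2 and C1, and none of these ring atoms carries a hydrogen. C2 and C1 share the ring's carbon-carbon double bond. N6 is bonded to C1 and to C7, and it is the nitrogen of an amide with C7 as its carbonyl carbon. C7 is directly bonded to C9, and the two carbonyl groups stand side by side in the ring. C9 closes the ring through its bond to C2.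

Two bonds break, and both are ring bonds at C7: N6-C7 and C7-C9. C7 leaves the ring with O8, and the five-membered ring is open. In the same step, C7-O8 rises to a triple bond, which gives `[C-]#[O+]`, drawn with a formal negative charge on carbon and a formal positive charge on oxygen. The other product, `C/[N:6]=[C:1](/[C:2](C)=[C:9]=O)c1ccc(Cl)cc1`, is an open chain with two new double bonds. N6-C1 rises to a double bond, and this imine nitrogen still bears its methyl group. C9-C2 rises to a double bond, and C9 is now the central carbon of the ketene. C2-C1 drops to a single bond and links the two new units.

Geometries from B3LYP-D3(BJ)/def2-SVP; on them electronic energies in the gas phase, barriers from the reactant at its lowest located minimum.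

The barrier of this step: 50.5 kcal/mol at B3LYP-D3(BJ)/def2-SVP; 45.3 kcal/mol at B3LYP-D3(BJ)/def2-TZVP; the move, -5.2 kcal/mol.

Over 125 steps of the class, computed alike, that change has a median of -5.1 kcal/mol; its middle eight tenths run from -5.6 kcal/mol to -4.6 kcal/mol: this step lies inside that span.

In eight of ten or more of these steps the class's median, added to the barrier at B3LYP-D3(BJ)/def2-SVP, gave the barrier at B3LYP-D3(BJ)/def2-TZVP to within 0.5 kcal/mol: on a next step of the class computed alike allow for that much.

For this step the sum is 45.4 kcal/mol and the barrier at B3LYP-D3(BJ)/def2-TZVP 45.3 kcal/mol: 0.1 kcal/mol apart, within the allowance; without the median added the miss is 5.2 kcal/mol; this step is itself among the 125 steps counted.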